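Two bonds have to be made in `CC(=O)/[CH:4]=[N+:7](/C)[O-:3].C/[CH:9]=[CH:1]\OC(F)(F)F>>CC(=O)[C@H:4]1[N:7](C)[O:3][C@H:9](C)[C@@H:1]1OC(F)(F)F`: C4-C1 and O3-C9. C4-N7 drops to a single bond. C1-C9 drops to a single bond. I read the partners next. C4 carries the carbonyl group and N7 carries a methyl group. As drawn, N7 has the positive charge and O3 the negative one. C9 carries a methyl group. C1 carries an oxygen, and that oxygen carries the trifluoromethyl group. The product is drawn with neither charge. In it, C4, N7, O3, C9 and C1 stand in one ring.

The step drawn here, read from left to right, is a 1,3-dipolar cycloaddition of a nitrone to an alkene.

I settle the geometry now. The saddle point and the minima on both sides were optimised at B3LYP-D3(BJ)/def2-SVP, and every other level is a single point on those geometries. This saddle point is endo, with the carbonyl group s-trans to the C4-N7 double bond, and its reacting atoms form a ring of five atoms. How high is it at each level? How far apart do the levels put it? What does the reaction energy come to at each one?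

I fix the convention before any energy: unless something else is named, barriers are counted from the separated molecules and given in electronic energy, in the gas phase, at B3LYP-D3(BJ)/def2-SVP.

I take the shifts before the barriers, beginning with the two levels that share a basis set. From B3LYP-D3(BJ)/def2-SVP to M06-2X/def2-TZVP//B3LYP-D3(BJ)/def2-SVP the barrier, counted from the separated molecules, rises by 5.7 kcal/mol; both barriers are in electronic energy in the gas phase. I stay on that basis set for the next one. From B3LYP-D3(BJ)/def2-SVP to ωB97M-V/def2-TZVP//B3LYP-D3(BJ)/def2-SVP the barrier, counted from the separated molecules, rises by 4.1 kcal/mol; both barriers are in electronic energy in the gas phase. Now I turn to the level that keeps the basis set of the geometry. From B3LYP-D3(BJ)/def2-SVP to ωB97X-D/def2-SVP//B3LYP-D3(BJ)/def2-SVP the barrier, counted from the separated molecules, rises by 1.6 kcal/mol; both barriers are in electronic energy in the gas phase.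

Now the barriers themselves, in the same order of levels. The calculation gives an 11.1 kcal/mol barrier in electronic energy above the separated molecules at B3LYP-D3(BJ)/def2-SVP in the gas phase. Beside it I put a 16.8 kcal/mol barrier in electronic energy above the separated molecules at M06-2X/def2-TZVP//B3LYP-D3(BJ)/def2-SVP in the gas phase. Then comes a 15.2 kcal/mol barrier in electronic energy above the separated molecules at ωB97M-V/def2-TZVP//B3LYP-D3(BJ)/def2-SVP in the gas phase. I close this list with a 12.7 kcal/mol barrier in electronic energy above the separated molecules at ωB97X-D/def2-SVP//B3LYP-D3(BJ)/def2-SVP in the gas phase.

Now the two ends of the path, in the same order again. I begin with a reaction energy of -28.2 kcal/mol in electronic energy between the separate, relaxed molecules of the two sides at B3LYP-D3(BJ)/def2-SVP in the gas phase. Next comes a reaction energy of -31.1 kcal/mol in electronic energy between the separate, relaxed molecules of the two sides at M06-2X/def2-TZVP//B3LYP-D3(BJ)/def2-SVP in the gas phase. Then I write down a reaction energy of -33.7 kcal/mol in electronic energy between the separate, relaxed molecules of the two sides at ωB97M-V/def2-TZVP//B3LYP-D3(BJ)/def2-SVP in the gas phase. My list ends with a reaction energy of -35.9 kcal/mol in electronic energy between the separate, relaxed molecules of the two sides at ωB97X-D/def2-SVP//B3LYP-D3(BJ)/def2-SVP in the gas phase.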